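Start with me at the reactant end of the path, and keep the whole reaction in front of you: `CC(C)[C:7]#[N+:6][CH2-:8].[CH2:2]=[O:1]>>CC(C)[C:7]1=[N:6][CH2:8][O:1][CH2:2]1`. As drawn, from left to right, this step is a 1,3-dipolar cycloaddition of a nitrile ylide to a carbonyl group.

Read the left-hand side from the drawing. There you have `[CH2-:8][N+:6]#[C:7]C(C)C`, a chain of three heavy atoms, C7, N6 and C8. C7 carries the isopropyl group and no hydrogen, and it is triple-bonded to N6. N6 bears a formal positive charge, and C8 is a methylene end with a formal negative charge. Beside it stands `[CH2:2]=[O:1]`, in which one carbon, C2, is doubly bonded to one oxygen, O1.

Now read the right-hand side. The product `CC(C)[C:7]1=[N:6][CH2:8][O:1][CH2:2]1` holds a five-membered ring. Walk round it and you meet C7, N6, C8, O1 and C2. O1 stands between C2 and C8, and N6 stands between C7 and C8. The isopropyl group stays on C7, which is now doubly bonded to N6. Count the hydrogens if you like: C2 and C8 carry two each on both sides of the arrow. Every atom on the left reappears on the right.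

Two bonds form. C7-C2 joins the carbon of the carbonyl group to C7, and C8-O1 joins its oxygen to the methylene end. C2-O1 drops to a single bond. All of this you can do with a pencil, and for the rest we turn to the calculation.

Two conventions come into play here. Here the level is B3LYP-D3(BJ)/def2-SVP in the gas phase, energies are told in electronic energy and a barrier is measured from the complex of the two partners, save where something else is named. Charges are IAO charges and bond orders are Wiberg bond orders in the IAO basis.

Now go to the path itself and look at the two pairs of atoms that have to join, C7 with C2 and C8 with O1. 26% of the way along the stretch of the path in which the bonds change, the electronic energy at B3LYP-D3(BJ)/def2-SVP in the gas phase lies 1.6 kcal/mol above the complex of the two partners; C7-C2 measures 2.22 Å (bond order 0.29), C8-O1 measures 2.61 Å (0.11).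

Where does the transition state lie? The transition state comes at 32% of the stretch of the path in which the bonds change. Is that early or late? Early or late is judged here by the bond orders: on average the two forming bonds have come 20% of their way at the transition state (early under 40%, late over 60%), which makes it early; the place on the way, in per cent of the stretch, is a second measure.

How high is the barrier? The calculation finds a barrier that comes to 1.7 kcal/mol above the complex of the two partners, in electronic energy at B3LYP-D3(BJ)/def2-SVP in the gas phase. Beside it stands a barrier that comes to 2.2 kcal/mol above the complex of the two partners, in electronic energy at ωB97M-V/def2-TZVP//B3LYP-D3(BJ)/def2-SVP in the gas phase.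

Stay with C7-C2 and C8-O1 for one stop on the other side of the saddle point. 50% of the way along the stretch of the path in which the bonds change, the electronic energy at B3LYP-D3(BJ)/def2-SVP in the gas phase lies 0.4 kcal/mol below the complex of the two partners; C7-C2 measures 1.95 Å (bond order 0.56), C8-O1 measures 2.33 Å (0.28).

The path goes on beyond the point at 50% of that stretch: the energy there is still 54.1 kcal/mol above the minimum at the product end of the path. The calculation gives a reaction energy that comes to -54.5 kcal/mol between the minima at the two ends of the path, in electronic energy at B3LYP-D3(BJ)/def2-SVP in the gas phase. For steps of this kind the more reliable ωB97M-V/def2-TZVP puts the reaction energy about 7 kcal/mol lower than B3LYP-D3(BJ)/def2-SVP does, which would make it about -62 kcal/mol for this step.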